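The question is which bonds change in the step `FC(F)(F)O[CH2:3]/[CH:1]=[CH:5]\[CH:4]=[CH2:7]>>FC(F)(F)O/[CH:3]=[CH:1]/[CH:5]=[CH:4]\[CH3:7]` and how high its barrier is.

H3-C7 has to form and H3-C3 has to break. That makes one bond formed and one bond broken, both at the same hydrogen, so H3 leaves one end of a chain of five carbons and arrives at the other end. The chain runs C3, C1, C5, C4, C7. In `[CH2:7]=[CH:4]/[CH:5]=[CH:1]\[CH2:3]OC(F)(F)F`, C3 is a methylene carbon that bears the oxygen of the trifluoromethoxy group, and C7 is the methylene end of the diene built from C1, C5, C4 and C7. H3 is one of the two hydrogens on C3. Once it has moved, C3 carries one hydrogen and C7 carries three, and the drawn bonds of the chain have to change to match. C3-C1 rises to a double bond. C1-C5 drops to a single bond. C5-C4 rises to a double bond. C4-C7 drops to a single bond. Each of the two double bonds therefore stands one position toward C3 in `[CH3:7]/[CH:4]=[CH:5]\[CH:1]=[CH:3]\OC(F)(F)F`, where the diene is built from C3, C1, C5 and C4 and has the oxygen at its end, and C7 is a methyl group. As drawn, C3 and C4 stand on the same side of the double bond C1-C5 in the reactant. In the product, the oxygen and C5 stand on opposite sides of the double bond C3-C1, while C1 and C7 stand on the same side of the double bond C5-C4. One neutral molecule goes in and one neutral isomer comes out.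

Each number in a solvent rests on single points at the gas-phase geometries, in electronic energy at B3LYP-D3(BJ)/def2-SVP, and is set against the gas phase; the barrier is counted from the minimum at the reactant end of the path; up to 0.5 kcal/mol counts as about the same. The calculation finds a barrier of 30.2 kcal/mol in the gas phase for this hydrogen shift. With the conductor-like model, acetonitrile raises the barrier by 0.3 kcal/mol; toluene raises it by 0.2 kcal/mol: both count as about the same as in the gas phase. With SMD, acetonitrile raises the barrier by 0.2 kcal/mol; toluene leaves it unchanged to the tenth of a kcal/mol: both count as about the same as in the gas phase. For each solvent the two continuum models, the conductor-like one and SMD, give barriers within 0.5 kcal/mol of each other. The trifluoromethyl group stays attached to the oxygen and takes part in none of the bond changes. Charges are IAO charges. The named atoms are the migrating hydrogen H3, the oxygen-bearing carbon C3, the chain carbons C1, C5 and C4, and the methylene end C7; at them H3-C7 forms, H3-C3 breaks, C3-C1 and C5-C4 rise to double bonds, and C1-C5 and C4-C7 drop to single bonds. At the transition state the named atoms bear about as much charge, signs aside, as at the reactant end of the path. Of every 100 steps computed alike whose named atoms bear about as much charge, signs aside, at the transition state, acetonitrile in the conductor-like model lowers the barrier in 54, leaves it about the same in 33 and raises it in 13: this step is one of the 33 with about the same barrier; in SMD acetonitrile leaves this step's barrier about the same.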